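`C[CH2:1][O:7]N[N:4]=[O:2]`

The bond to make is C1-N4 and the bond to break is C1-O7, in the reaction `C[CH2:1][O:7]N[N:4]=[O:2]>>C[CH2:1][N+:4](N[O-:7])=[O:2]`. A carbon-nitrogen bond forms and a carbon-oxygen bond breaks: this step and the other members of its class, steps that start from one molecule, taken from two public data sets and computed anew, share this pattern of bonds. Of a structure only the changing bonds, and which of them have an atom in common, decide on membership; 10 non-hydrogen atoms is the largest member's size.

The reactant is an open chain of six non-hydrogen atoms, and the drawing puts a formal charge on none of them. At one end stands an ethyl group, attached through its methylene carbon C1 to O7. C1 bears two hydrogens and the methyl group besides. O7 has two single bonds, one to C1 and one to a nitrogen that carries one hydrogen. That nitrogen is joined in turn to N4, and N4 closes the chain with its double bond to O2, a nitroso group. Counted along the chain, C1 and N4 stand three bonds apart, with O7 and the hydrogen-bearing nitrogen on the path from one to the other. The ethyl group changes its point of attachment from O7 to N4. In the product the new C1-N4 bond gives N4 three neighbours, C1, O2 and the hydrogen-bearing nitrogen, and N4 carries a formal positive charge. C1-O7 is lost, and O7 now sits on the hydrogen-bearing nitrogen alone, with a formal negative charge.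

One level throughout, B3LYP-D3(BJ)/def2-SVP, gas phase, geometries and harmonic frequencies included; in this class one molecule passes through the saddle point; each barrier is taken from the minimum at the reactant end of the path. A barrier with zero-point energy is the electronic barrier plus the change in the energy that vibrations retain at absolute zero. In electronic energy the barrier is 51.8 kcal/mol, with zero-point energy 50.2 kcal/mol: this step's correction comes to -1.6 kcal/mol. Over 111 counted steps of the class: a median correction of -1.9 kcal/mol, -2.2 kcal/mol to -1.4 kcal/mol for four in five; this step's correction lies inside that range. On a further step of the class take 1.9 kcal/mol off the electronic barrier and keep a margin of 0.5 kcal/mol: that held in at least four of five counted steps. Applied here the rule yields 49.9 kcal/mol, the calculation 50.2 kcal/mol; that leaves 0.3 kcal/mol, which is inside the margin. B3LYP-D3(BJ)/def2-SVP puts this step's electronic barrier too low: on the same geometries ωB97M-V/def2-TZVP gives 60.5 kcal/mol.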